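`Cc1c(nc2[n:4]nc(C(C)(C)C)nn2c1=O)C.c1c([CH2:3][Br:7])ccc(c1)F`

Two bonds are at stake in this step, N4-C3 and C3-Br7, and the reaction as drawn is `Cc1c(nc2[n:4]nc(C(C)(C)C)nn2c1=O)C.c1c([CH2:3][Br:7])ccc(c1)F>>c1(C)c(n2c([n+:4]([CH2:3]c3ccc(F)cc3)nc(C(C)(C)C)n2)nc1C)=O.[Br-:7]`. N4-C3 forms and C3-Br7 breaks. The step is a halide displacement at carbon by the ring nitrogen of a pyridine-type heteroarene.

Now the atoms involved. C3 is the methylene carbon of the fluorobenzyl bromide: it carries two hydrogens, the bromine and the benzene ring, and the fluorine stands para to it on that ring. The substrate is a fused bicycle of two six-membered rings that share a carbon and a nitrogen. N4 is a ring nitrogen of the substrate and bears no substituent. Its neighbours are the fusion carbon and another ring nitrogen, and the tert-butyl group stands on the ring carbon bonded to that second nitrogen. In the product N4 carries a formal positive charge and is bonded to C3, and the bromine appears as bromide.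

That leaves some plain questions. How long are the two bonds at the transition state? How much of each bond is present there? Which partner gives electrons? And how large is the barrier?

Lengths come in here. The computation finds C3-Br7 measuring 1.96 Å at the reactant end of the path. Against that stands 1.77 Å for N4-C3 and 2.75 Å for C3-Br7 at the saddle point. Next comes N4-C3 at 1.49 Å at the path's product end.

For how far each bond has changed, charges and Wiberg bond orders stem from GFN2-xTB. The calculation reports N4-C3 with a bond order of 0.68 in the transition structure, alongside C3-Br7 with a bond order of 0.10.

As for the flow of electrons, the substrate has given up charge at the transition state, and the fluorobenzyl bromide has taken up charge at the transition state.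

The height of the barrier is the last question. The neural network potential OrbMol v2 supplied energies and structures. From here on, the scale is gas-phase free energy (298 K and 1 atm, low modes treated after Grimme), from the separated molecules, where nothing else is named. The calculation gives this step a 45.5 kcal/mol barrier. The path started from one initial conformer. The potential imitates ωB97M-V/def2-TZVPD.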